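Let us put the two molecules on the board and read them before any number comes in. The dipole is `[CH2:4]=[NH+:2][CH2-:1]`. N2 stands in the middle and carries one hydrogen and the formal positive charge, and C1 carries the formal negative charge. C4 is joined to N2 by a double bond, C1 by a single bond, and each of these two end carbons bears two hydrogens and nothing else. The alkene is `C/[CH:5]=[CH:7]\C1OCCO1`. C5 bears a methyl group, C7 bears a cyclic acetal through its acetal carbon, and the two groups stand cis across the double bond between C5 and C7. The acetal carbon belongs to a ring of five atoms with two oxygens and two methylene carbons.

The reaction as drawn is `[CH2:4]=[NH+:2][CH2-:1].C/[CH:5]=[CH:7]\C1OCCO1>>C[C@H:5]1[CH2:4][NH:2][CH2:1][C@H:7]1C1OCCO1`. Two bonds form, and each joins a dipole end to an alkene carbon: C4-C5 forms at the carbon with the methyl group, and C1-C7 forms at the carbon with the acetal. C5-C7 drops to a single bond, and C4-N2 drops to a single bond as well. The product is `C[C@H:5]1[CH2:4][NH:2][CH2:1][C@H:7]1C1OCCO1`, and its new ring of five atoms holds C1, N2, C4, C5 and C7.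

Where is the fork, then? Both paths make these same bonds from the same two molecules, and they go by two names, exo and endo, with the methyl group as the reference group. On each of them the reacting atoms form a ring of five atoms at the transition state.

What would one expect from the structures alone? The forecaster reasoned that neither the methyl group nor the saturated acetal carbon offered any conjugation to the dipole. It thought that the hydrogens on C1 and C4 would hardly hinder either approach. The forecaster pictured one oxygen of the acetal close to the hydrogen on N2 on the endo path. It thought that this hydrogen would be strongly polarized and fairly acidic. The forecaster reasoned that such a contact would bring real stabilization to an isolated dipole. The exo path would forgo that contact and should gain very little in exchange. The forecaster expected that the endo path would have the lower barrier.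

Unless something else is named, an energy here is an electronic energy at ωB97M-V/def2-TZVP on geometries from B3LYP-D3(BJ)/def2-SVP in the gas phase and a barrier is counted from the separated molecules. The blind forecast that the endo path would have the lower barrier does not hold: the barrier in electronic energy above the separated molecules at ωB97M-V/def2-TZVP//B3LYP-D3(BJ)/def2-SVP in the gas phase on the endo path, -1.3 kcal/mol, and that on the exo path, -0.6 kcal/mol, are about the same.

Let us walk along each path to its saddle point. On the exo path the optimised structure has lengths of 2.49 Å for C4-C5 and 2.54 Å for C1-C7 at the exo transition state. The endo saddle point shows lengths of 2.53 Å for C4-C5 and 2.50 Å for C1-C7 at the endo transition state.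

Now we set the two saddle points on one scale. The barrier in electronic energy above the separated molecules at ωB97M-V/def2-TZVP//B3LYP-D3(BJ)/def2-SVP in the gas phase of the exo path and that of the endo path lie 0.7 kcal/mol apart, which counts as about the same. The endo path and the exo path lie too close to name a winner.

So where do the two saddle points part company? Take the bond that closes at the carbon with the methyl group. C4-C5 at the endo transition state, 2.53 Å, is longer than that bond at the exo transition state, 2.49 Å. Now the bond that closes at the carbon with the acetal. C1-C7 at the endo transition state, 2.50 Å, is shorter than that bond at the exo transition state, 2.54 Å. Within each path we can also lay the two new bonds beside each other. C4-C5 at the exo transition state, 2.49 Å, is shorter than C1-C7, 2.54 Å, and C4-C5 at the endo transition state, 2.53 Å, and C1-C7, 2.50 Å, are about the same.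

How far have the bonds come? For that question, the bond orders are of Wiberg's kind, in the IAO basis and the charges are IAO charges, at B3LYP-D3(BJ)/def2-SVP. At the exo transition state, C4-C5 and C1-C7 are about equally far along, and C4-C5 and C1-C7 are about equally far along at the endo transition state. Along the whole path, the transition state is early in both paths. Turning to the four carbons that take part in the new bonds, the two paths are about the same in the charge on C4, the charge on C1, the charge on C5 and the charge on C7, all at the transition state.

Looking to the product side, the reaction energy in electronic energy between the separate, relaxed molecules of the two sides at ωB97M-V/def2-TZVP//B3LYP-D3(BJ)/def2-SVP in the gas phase on the endo path, -75.0 kcal/mol, and that on the exo path, -75.3 kcal/mol, are about the same. We finish with the two paths once again: the barrier in electronic energy above the separated molecules at B3LYP-D3(BJ)/def2-SVP in the gas phase on the endo path, -5.4 kcal/mol, is lower than that on the exo path, -4.3 kcal/mol.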